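`O=[C:2]1[CH2:8]/[C:9](=C/Cc2ccccc2)[O:4]1`

Here are the two bonds to watch, C8-C2 and O4-C9, in `O=[C:2]1[CH2:8]/[C:9](=C/Cc2ccccc2)[O:4]1>>O=[C:2]=[O:4].C(Cc1ccccc1)=[C:9]=[CH2:8]`. As drawn, from left to right, this step is a loss of carbon dioxide from a 4-alkylidene beta-lactone to an allene. What happens to them? Both break, and no atom takes a new partner. What do you start from? You start from a four-membered ring of C2, C8, C9 and O4. C2 sits between O4 and C8 and carries a doubly bonded oxygen outside the ring. C8 is a methylene carbon. C9 stands between C8 and O4 and carries a double bond to a carbon outside the ring; that carbon has one hydrogen and bears a benzyl group. And what do you end with? C2-O4 rises to a double bond, and C2 with its two oxygens is the carbon dioxide `O=C=O`. C8-C9 rises to a double bond as well, which gives the allene `[CH2:8]=[C:9]=CCc1ccccc1`. C8 is its methylene end, C9 is its central carbon, and the benzyl group stands on its third carbon. Every barrier here is an electronic energy at B3LYP-D3(BJ)/def2-SVP; the geometries are those optimised in the gas phase, and a solvent model enters by single-point energies on them; every barrier is taken from the reactant at its lowest located minimum. For this step a barrier of 44.3 kcal/mol in the gas phase stands beside one of 41.3 kcal/mol in a conductor-like polarizable continuum model of acetonitrile, a shift of -3.0 kcal/mol with the change of medium. Across the 60 steps counted in this class, a median shift of -2.1 kcal/mol is found, and a span of -3.6 kcal/mol to -0.5 kcal/mol for eight of ten; this step, itself counted, lies within that span. Turning to a further step of this class, take 2.1 kcal/mol off its barrier in the gas phase to estimate the one in the conductor-like model of acetonitrile; that estimate has a margin of 1.6 kcal/mol (so far does the span reach from its median); the margin tells how well the one medium's barrier can stand in for the other's, nothing on the continuum model's accuracy; at 1.6 kcal/mol the margin is over half of the median's 2.1 kcal/mol: the rule says which way the barrier shifts rather than how far. Worked through for this step, 44.3 kcal/mol less 2.1 kcal/mol equals 42.2 kcal/mol; computed in the conductor-like model of acetonitrile, the barrier is 41.3 kcal/mol, a distance of 0.9 kcal/mol, inside the margin; with nothing taken off the gap would be 3.0 kcal/mol.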